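What happens to the bonds in the step `COC(OC)[C:1]#[N+:8][N-:7]/[C:6](C1CC1)=[N:4]/C>>COC(OC)[c:1]1[n:4](C)[c:6](C2CC2)[n:7][n:8]1`, and how high is its barrier?

C1-N4 has to form, and no drawn bond has to break. The remaining changes are shifts of bond type: C6-N4 drops to a single bond, N7-C6 rises to a double bond, and C1-N8, drawn triple in the reactant, is drawn double in the product. The product is drawn with a five-membered ring. C1 carries the carbon with the two methoxy groups, N4 carries the methyl group and C6 carries the cyclopropyl group. N8 bears the formal plus charge and N7 the formal minus charge. The step drawn here, read from left to right, is a ring closure of an N-imidoyl nitrile imine to a 4H-1,2,4-triazole.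

Four questions are open. How close do C1 and N4 stand at the saddle point? How far has the new bond come there? Does charge move on the two closing atoms? How high is the barrier, and where does the step end?

The optimised saddle point, with a single imaginary frequency of 199i cm-1, has C1-N4 measuring 2.48 Å at the transition state. The new ring bond ends with C1-N4 measuring 1.38 Å at the product end of the path. Bond orders are Wiberg bond orders in the IAO basis and charges are IAO charges, at B3LYP-D3(BJ)/def2-SVP. On this scale the saddle point shows a bond order of 0.18 for C1-N4 at the transition state, and C1-N4 has covered 11% of the way to its product bond order. The bonds that shift their type stand at a bond order of 2.19 for C1-N8, a bond order of 1.73 for C6-N4 and a bond order of 1.10 for N7-C6. The transition state is early. The path runs in one stage.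

For the atom at the nitrile imine end, the calculation has a charge of 0.00 e on C1 at the reactant end of the path and then a charge of 0.07 e on C1 at the transition state. For the methylated nitrogen, the pair is a charge of -0.36 e on N4 at the reactant end of the path and a charge of -0.34 e on N4 at the transition state.

Now the energies: unless something else is named, an energy here is an electronic energy at PBE0-D3(BJ)/def2-TZVP on geometries from B3LYP-D3(BJ)/def2-SVP in the gas phase and a barrier is counted from the minimum at the reactant end of the path. One set of structures, the saddle point and the minima on both sides as optimised at B3LYP-D3(BJ)/def2-SVP, gives a barrier in electronic energy above the minimum at the reactant end of the path in the gas phase of 5.0 kcal/mol at B3LYP-D3(BJ)/def2-SVP, 4.0 kcal/mol at ωB97M-V/def2-TZVP, 4.7 kcal/mol at ωB97X-D/6-311+G(d,p), 5.0 kcal/mol at ωB97X-D/def2-SVP and 5.2 kcal/mol at PBE0-D3(BJ)/def2-TZVP. What does a polar continuum do to this barrier? The barrier, counted from the minimum at the reactant end of the path, moves by 0.7 kcal/mol on the way from the gas phase into the SMD (solvation model based on density) continuum model of acetonitrile, at B3LYP-D3(BJ)/def2-SVP, in electronic energy: the two values count as about the same. The path closes with a reaction energy of -62.7 kcal/mol at PBE0-D3(BJ)/def2-TZVP//B3LYP-D3(BJ)/def2-SVP in the gas phase, in electronic energy, between the minima at the two ends of the path.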